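`[OH+]=C([C:1](F)=[CH2:7])/[CH:4]=[CH:5]/C(F)(F)F`

Two groups mark the reacting atoms of this cation. A fluorine stands on C1, the carbon bonded to the methylene end C7, and a trifluoromethyl group stands on C5, the outer carbon of the C4-C5 double bond. Both arms are bonded to one central carbon, which bears the protonated oxygen, and that oxygen carries the formal positive charge. The step as drawn is `[OH+]=C([C:1](F)=[CH2:7])/[CH:4]=[CH:5]/C(F)(F)F>>OC1=[CH:4][C@@H:5](C(F)(F)F)[CH2:7][C+:1]1F`. The step drawn here, read from left to right, is a Nazarov cyclisation. C7-C5 forms and closes a five-membered ring. C7-C1 drops to a single bond, C4-C5 drops to a single bond, the bond from the central carbon to C4 rises to a double bond, the carbon-oxygen bond drops to a single bond, and the formal positive charge now stands on C1, the carbon with the fluorine.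

How high is the barrier to this closure, and what number does one quote for it? Which kind of energy carries that number, and from which point does the count start?

For all that comes next, the level is ωB97M-V/def2-TZVP//B3LYP-D3(BJ)/def2-SVP in the gas phase and the energies are given in electronic energy, unless something else is named; a barrier is counted from the reactant at its lowest located minimum. The calculation arrives at a barrier of 21.5 kcal/mol in electronic energy above the reactant at its lowest located minimum at ωB97M-V/def2-TZVP//B3LYP-D3(BJ)/def2-SVP in the gas phase. Zero-point energy enters next, and the computed figure becomes a barrier of 20.8 kcal/mol in electronic energy with zero-point energy above the reactant at its lowest located minimum at ωB97M-V/def2-TZVP//B3LYP-D3(BJ)/def2-SVP in the gas phase. Enthalpy is the next kind, with a barrier of 20.3 kcal/mol in enthalpy above the reactant at its lowest located minimum at ωB97M-V/def2-TZVP//B3LYP-D3(BJ)/def2-SVP in the gas phase. Going from electronic energy to enthalpy at B3LYP-D3(BJ)/def2-SVP in the gas phase lowers the barrier, counted from the reactant at its lowest located minimum, by 1.2 kcal/mol. The harmonic treatment of free energy gives a barrier of 21.5 kcal/mol in free energy (harmonic, 1 atm) above the reactant at its lowest located minimum at ωB97M-V/def2-TZVP//B3LYP-D3(BJ)/def2-SVP in the gas phase. Low modes after Grimme bring a barrier of 21.4 kcal/mol in free energy (low modes after Grimme, 1 atm) above the reactant at its lowest located minimum at ωB97M-V/def2-TZVP//B3LYP-D3(BJ)/def2-SVP in the gas phase. The standard state of a free energy for dissolved species is the reference concentration at which each species is taken to be present. The harmonic treatment then yields a barrier of 21.5 kcal/mol in free energy (harmonic, 1 M) above the reactant at its lowest located minimum at ωB97M-V/def2-TZVP//B3LYP-D3(BJ)/def2-SVP in the gas phase. The treatment after Grimme yields a barrier of 21.4 kcal/mol in free energy (low modes after Grimme, 1 M) above the reactant at its lowest located minimum at ωB97M-V/def2-TZVP//B3LYP-D3(BJ)/def2-SVP in the gas phase.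

The start of the count remains to be placed. The figures so far begin at the reactant at its lowest located minimum. The minimum at the reactant end of the path is a starting point of its own, and from there the computed climb is a barrier of 18.7 kcal/mol in electronic energy above the minimum at the reactant end of the path at ωB97M-V/def2-TZVP//B3LYP-D3(BJ)/def2-SVP in the gas phase.

Where does the step lead? The closure shows a reaction energy in electronic energy between the minima at the two ends of the path at B3LYP-D3(BJ)/def2-SVP in the gas phase that comes to -12.0 kcal/mol. The step ends on a reaction energy in electronic energy between the minima at the two ends of the path at ωB97M-V/def2-TZVP//B3LYP-D3(BJ)/def2-SVP in the gas phase that comes to -14.8 kcal/mol.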